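`CO[C@H:6]1[C:8](=O)[CH:9]=[C:5]1c1ccc(C(C)=O)cc1`

A: Start with the ring as drawn. C6 carries the methoxy group and one hydrogen, and it is bonded to C8 and C5. C8 is the ring carbonyl carbon. C5 bears an aryl ring with an acetyl group in the para position. C9 carries one hydrogen and stands between C8 and C5.

B: And the step itself?

A: It runs `CO[C@H:6]1[C:8](=O)[CH:9]=[C:5]1c1ccc(C(C)=O)cc1>>CO/[CH:6]=[C:5](/c1ccc(C(C)=O)cc1)[CH:9]=[C:8]=O`. As drawn, from left to right, this step is an electrocyclic ring opening of a cyclobutenone to a vinylketene.

B: Which bonds have to change?

A: C8-C6 breaks. C9-C5 drops to a single bond. C8-C9 rises to a double bond. C5-C6 rises to a double bond. In the drawn product C8 is a ketene carbon.

B: What would one expect from the structures alone?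

A: The forecaster reasoned that the oxygen on C6 should support the partial positive character developing at that terminus. It reasoned that the aryl ring on C5 should conjugate with the emerging diene system. With both groups in place, the barrier should lie below what an unsubstituted cyclobutenone would need.

B: And the course of the path?

A: The forecaster reasoned that bond cleavage and electron reorganization would run together without an intermediate, so it expected a single stage through one transition state. The forecaster pictured the breaking bond moderately stretched and the ring termini partway through their twist at the transition state, so it judged that point central.

B: On what footing do the energies stand?

A: Energies are given in electronic energy at B3LYP-D3(BJ)/def2-SVP in the gas phase, unless something else is named, and a barrier is counted from the minimum at the reactant end of the path. The bond orders are of Wiberg's kind, in the IAO basis.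

B: Where does C8-C6 stand on the way up?

A: 26% into the stretch of the path in which the bonds change, the electronic energy at B3LYP-D3(BJ)/def2-SVP in the gas phase stands at 25.8 kcal/mol above the minimum at the reactant end of the path; C8-C6 is 1.89 Å long (bond order 0.67).

B: Where does the transition state lie?

A: The transition state lies at 50% of the stretch of the path in which the bonds change.

B: How high is it?

A: The climb comes out as a barrier in electronic energy above the minimum at the reactant end of the path at ωB97M-V/def2-TZVP//B3LYP-D3(BJ)/def2-SVP in the gas phase that comes to 37.3 kcal/mol. Beside it stands a barrier in electronic energy above the minimum at the reactant end of the path at B3LYP-D3(BJ)/def2-SVP in the gas phase that comes to 33.0 kcal/mol. The blind forecast of 26.0 kcal/mol for the barrier in electronic energy above the minimum at the reactant end of the path at B3LYP-D3(BJ)/def2-SVP in the gas phase lies 7.0 kcal/mol under the calculated value.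

B: How far has the bond change come at that saddle point?

A: The blind forecast that the transition state would be central holds: judged by how far the bond change has come at the transition state, 56% (under 40% early, over 60% late), the transition state is central; the per cent of the stretch says where it lies on the way, which is another measure. As for the shape of the path, the blind forecast that the path would run in one stage holds: along the path the bonds change in one stage.

B: And C8-C6 at the end of the stretch in which the bonds change?

A: 100% into the stretch of the path in which the bonds change, the electronic energy at B3LYP-D3(BJ)/def2-SVP in the gas phase stands at 16.8 kcal/mol above the minimum at the reactant end of the path; C8-C6 is 2.57 Å long (bond order 0.08). The point at 100% of that stretch is not the path's end: its energy stands 15.7 kcal/mol above the minimum at the product end of the path. The calculation gives a reaction energy of 1.1 kcal/mol in electronic energy between the minima at the two ends of the path at B3LYP-D3(BJ)/def2-SVP in the gas phase.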